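`C[C:5](=[CH2:4])[CH2:9][S@:6](C)=[N:1]C(=O)c1cccc(Cl)c1`

On the board we have two bonds to account for, C4-N1 to make and C9-S6 to break, in `C[C:5](=[CH2:4])[CH2:9][S@:6](C)=[N:1]C(=O)c1cccc(Cl)c1>>C[C:5]([CH2:4][N:1](C(=O)c1cccc(Cl)c1)[S:6]C)=[CH2:9]`. Let us walk along the chain. C9 carries S6, C5 is joined to C9, and C4 is the methylene end of the double bond on C5. N1 sits on S6 and bears the chlorobenzoyl group, S6 keeps its methyl group, and in the product S6 is still attached to N1. The drawn product also has the double bond moved over: C4-C5 drops to a single bond and C5-C9 rises to a double bond, while N1-S6 drops to a single bond.

As drawn, from left to right, this step is a [2,3] rearrangement of an allyl sulfilimine to an N-allyl sulfenamide.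

The saddle point and the minima on both sides are optimised at B3LYP-D3(BJ)/def2-SVP, and each other level we write up is a single point on those geometries. Two questions go on the board. How high is the barrier of this step at each level, and what is the reaction energy there? And how far does the barrier shift from one level to the next?

The setting, unless another is named: electronic energy, B3LYP-D3(BJ)/def2-SVP, the gas phase, with a barrier measured from the reactant at its lowest located minimum. Starting from the structures as optimised, the calculation finds a barrier that comes to 15.8 kcal/mol in electronic energy above the reactant at its lowest located minimum at B3LYP-D3(BJ)/def2-SVP in the gas phase. From reactant to product, the step comes out with a reaction energy that comes to -22.8 kcal/mol in electronic energy between the reactant and the product, each at its lowest located minimum at B3LYP-D3(BJ)/def2-SVP in the gas phase.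

Next on the board comes B3LYP/def2-SVP, which keeps the basis set of the optimisation. What barrier do we get from it? We write down a barrier that comes to 18.8 kcal/mol in electronic energy above the reactant at its lowest located minimum at B3LYP/def2-SVP//B3LYP-D3(BJ)/def2-SVP in the gas phase. Beside it goes a reaction energy that comes to -21.3 kcal/mol in electronic energy between the reactant and the product, each at its lowest located minimum at B3LYP/def2-SVP//B3LYP-D3(BJ)/def2-SVP in the gas phase. From B3LYP-D3(BJ)/def2-SVP to B3LYP/def2-SVP//B3LYP-D3(BJ)/def2-SVP the barrier, counted from the reactant at its lowest located minimum, rises by 3.0 kcal/mol; both barriers are in electronic energy in the gas phase.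

The third level on the board is M06-2X/6-311+G(d,p), with another functional and another basis set. What does the saddle point come to here? The computed answer is a barrier that comes to 22.5 kcal/mol in electronic energy above the reactant at its lowest located minimum at M06-2X/6-311+G(d,p)//B3LYP-D3(BJ)/def2-SVP in the gas phase. For the step from end to end we note a reaction energy that comes to -21.9 kcal/mol in electronic energy between the reactant and the product, each at its lowest located minimum at M06-2X/6-311+G(d,p)//B3LYP-D3(BJ)/def2-SVP in the gas phase. From B3LYP-D3(BJ)/def2-SVP to M06-2X/6-311+G(d,p)//B3LYP-D3(BJ)/def2-SVP the barrier, counted from the reactant at its lowest located minimum, rises by 6.7 kcal/mol; both barriers are in electronic energy in the gas phase.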